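Student: If a paper quotes one barrier for this cycloaddition, how far does that number depend on the level it was computed at?

Tutor: Let us start with the molecules themselves. The diene `CC/[CH:8]=[CH:3]/[CH:1]=[CH2:9]` has an ethyl group on C8, while its other terminus, C9, is a plain methylene end. The alkene `NC(=O)[CH:4]=[CH2:5]` carries a primary amide group on C4, and C5 is again a methylene end. In the product `CC[C@H:8]1[CH:3]=[CH:1][CH2:9][CH2:5][C@H:4]1C(N)=O` the ethyl-bearing C8 is joined to the amide-bearing C4, and the two methylene ends are joined to each other. Two new bonds are therefore needed: C9-C5 forms and C8-C4 forms. Along with them, C9-C1 drops to a single bond, C3-C8 drops to a single bond, C5-C4 drops to a single bond, and C1-C3 rises to a double bond. At the saddle point the reacting atoms form a ring of six atoms; the diene is s-cis there and the approach is endo.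

The saddle point and the minima on both sides were optimised at B3LYP-D3(BJ)/def2-SVP, and each of the other levels is a single point on those structures. What does each level make of the climb? How high is it, and by how much does it differ from the value at the geometry's own level?

A convention comes before any energy: unless something else is named, an energy here is an electronic energy at B3LYP-D3(BJ)/def2-SVP in the gas phase, and a barrier is counted from the separated molecules.

For the barriers, with the saddle point and the minima on both sides kept as optimised at B3LYP-D3(BJ)/def2-SVP, the barrier in electronic energy above the separated molecules in the gas phase comes to 10.2 kcal/mol at B3LYP-D3(BJ)/def2-SVP, 20.8 kcal/mol at B3LYP/def2-SVP and 14.4 kcal/mol at M06-2X/6-311+G(d,p).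

The reaction energies belong in a paragraph of their own. At the geometry's own level the step has a reaction energy of -43.1 kcal/mol in electronic energy between the separate, relaxed molecules of the two sides at B3LYP-D3(BJ)/def2-SVP in the gas phase. The single points on the same structures give a reaction energy of -33.5 kcal/mol in electronic energy between the separate, relaxed molecules of the two sides at B3LYP/def2-SVP//B3LYP-D3(BJ)/def2-SVP in the gas phase. The remaining level yields a reaction energy of -44.7 kcal/mol in electronic energy between the separate, relaxed molecules of the two sides at M06-2X/6-311+G(d,p)//B3LYP-D3(BJ)/def2-SVP in the gas phase.

Now the shifts of the barrier, in the same order of levels. For the same functional name without its added term, going from B3LYP-D3(BJ)/def2-SVP to B3LYP/def2-SVP//B3LYP-D3(BJ)/def2-SVP, in electronic energy in the gas phase, raises the barrier, counted from the separated molecules, by 10.6 kcal/mol. For the remaining level, going from B3LYP-D3(BJ)/def2-SVP to M06-2X/6-311+G(d,p)//B3LYP-D3(BJ)/def2-SVP, in electronic energy in the gas phase, raises the barrier, counted from the separated molecules, by 4.2 kcal/mol.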